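`C(/C(=C/COc1ccc2c(oc(=O)cc2)c1)C)#C[CH2:7][N:4]1[CH2:2][CH2:1][N:5](c2ccccc2)[CH2:6][CH2:3]1`

Start with what hangs on the ring: a phenyl ring on N5, and on N4 the methylene C7, which runs into an alkyne, then a methyl-bearing alkene, then a methylene and an ether oxygen out to a coumarin. Here is the whole molecule: `C(/C(=C/COc1ccc2c(oc(=O)cc2)c1)C)#C[CH2:7][N:4]1[CH2:2][CH2:1][N:5](c2ccccc2)[CH2:6][CH2:3]1`. Reading the moving part off the drawing, the saturated ring runs C3-C6-N5-C1-C2-N4 and closes from N4 back to C3, with N4 and N5 at opposite corners and C1-C2 and C3-C6 as the carbon edges between them. Start and end share the same bonds, and only the ring's shape is in play. What happens here is a piperazine ring passing out of its chair. The phenyl ring and C7 stay attached at their nitrogens throughout, and the ether oxygen sits far out along the tether. The energies and geometries stem from a neural network potential named OrbMol v2.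

The forecaster started from the chair-to-twist path of a plain saturated carbon ring and adjusted from there. Putting nitrogens at opposite corners removed some hydrogen-hydrogen eclipsing, and although the shorter carbon-nitrogen bonds stiffened the torsions a little, those torsional terms were softer than in an all-carbon ring, which left the barrier at or slightly below the carbocyclic value. N5, flattened by conjugation of its lone pair with the phenyl ring, was thought to ease passage through the half-chair-like region and to keep the aryl group pseudo-equatorial throughout. At N4, the slim C7 was expected to stay near pseudo-equatorial with little flagpole contact, while the pyramidal nitrogen relaxed by adjusting its inversion angle. The enyne tether and the distant coumarin ether were written off as spectators, and any dispersion from gas-phase folding was ignored. From all this the forecaster settled on a twist-boat product lying above the chair.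

Now the calculation. The potential aims to copy ωB97M-V in def2-TZVPD. Take the start first. In the chair, C7 on N4 is equatorial. A chair stands at the start and a boat-like form at the end. A few readings follow the ring along the path, one for the whole ring and one for each nitrogen. At the saddle point the ring's puckering amplitude comes to 0.54 Å; it is 0.57 Å in the chair and 0.69 Å in the boat-like form. The angle sum at N4 reads 343° at the saddle, against about 335° in the chair and about 345° in the boat-like form. In the chair the angle sum at N5 is about 345°, at the saddle point 355°, in the boat-like form about 355°. Those are the geometries, and the energies come next. Barriers start from the starting minimum, as gas-phase electronic energy. The step runs over a barrier of 9.7 kcal/mol. The path was followed from one initial conformer. Set against the forecast, the guess for the barrier, 10.0 kcal/mol, ended up 0.3 kcal/mol too high. Counted from the start, the final form is 4.4 kcal/mol higher. The boat-like form then faces 5.3 kcal/mol for the reverse step. The guess for the end minus the start, 6.0 kcal/mol, ended up 1.6 kcal/mol too high. The step ends short of the inverted chair, which was not calculated.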